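The forecaster could see the structures, the bonds that change, the level of theory and the medium; it could see no number of the calculation. The reaction as drawn is `N#CC[N:8]=[N+:2]=[N-:7].CN(C)/[CH:4]=[CH:3]/C#N>>CN(C)[C@@H:4]1[N:8](CC#N)[N:2]=[N:7][C@H:3]1C#N`. As drawn, from left to right, this step is a 1,3-dipolar cycloaddition of an azide to an alkene. Partner A is `N#CC[N:8]=[N+:2]=[N-:7]`, which bears N2, N7 and N8, and partner B is `CN(C)/[CH:4]=[CH:3]/C#N`, which bears C3 and C4.

What can be read off the drawing? In partner A, N8 carries the cyanomethyl group, N2 stands in the middle of the azide and N7 is its free end. In partner B, C4 carries the dimethylamino group and C3 carries the cyano group, with the double bond between them. N8-C4 and N7-C3 form, and N8, N2, N7, C3 and C4 close into a five-membered ring. C4-C3 drops to a single bond, and so does N8-N2.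

Which end of the azide should meet which carbon? The forecaster reasoned that the dimethylamino group on C4 would push electron density into the double bond and make C3 the nucleophilic carbon. It reasoned that N7 would be the electrophilic end of the azide. The attack of C3 on N7 should therefore lead the step, and N8-C4 should lag behind it.

What should that mean for the geometry and the climb? The forecaster expected N7-C3 to be a partial bond at the saddle point and N8-C4 to be clearly longer. The forecaster reasoned that the dimethylamino group would lower the barrier and that the cyanomethyl group would make the azide a slightly better electrophile. The forecaster concluded that the geometry would be intermediate between the separated reactants and the ring, and that the transition state would be central.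

What does the optimised saddle point look like? It has a single imaginary frequency of 360i cm-1. The structure comes with N7-C3 measuring 1.95 Å at the transition state. The forecast of 2.05 Å for N7-C3 proved 0.10 Å too long, which counts as a hit. For the other new bond, the calculation finds N8-C4 measuring 2.37 Å. The forecast of 2.45 Å for N8-C4 proved 0.08 Å too long, which counts as a hit. The finished ring has N8-C4 measuring 1.50 Å at the product end of the path and N7-C3 measuring 1.50 Å.

How high is the barrier? Unless the sentence names something else, read every energy as electronic energy at ωB97M-V/def2-TZVP on geometries from B3LYP-D3(BJ)/def2-SVP in the gas phase and every barrier as measured from the separated molecules. The calculation first gives a 9.6 kcal/mol barrier at B3LYP-D3(BJ)/def2-SVP in the gas phase, in electronic energy, above the separated molecules. The climb comes out as a 15.5 kcal/mol barrier at ωB97M-V/def2-TZVP//B3LYP-D3(BJ)/def2-SVP in the gas phase, in electronic energy, above the separated molecules. The blind forecast of 14.5 kcal/mol for the barrier in electronic energy above the separated molecules at ωB97M-V/def2-TZVP//B3LYP-D3(BJ)/def2-SVP in the gas phase proved 1.0 kcal/mol too low, which counts as a hit.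

What does the climb cost each partner? The electronic distortion energy of partner B at B3LYP-D3(BJ)/def2-SVP in the gas phase, 10.2 kcal/mol, is smaller than that of partner A, 28.7 kcal/mol. Against these stands an electronic interaction energy of -29.2 kcal/mol between the two distorted partners at the transition state at B3LYP-D3(BJ)/def2-SVP in the gas phase.

And the frontier orbitals? The calculation sets the HOMO of partner B at -5.9 eV at B3LYP-D3(BJ)/def2-SVP opposite the LUMO of partner A at -1.6 eV at B3LYP-D3(BJ)/def2-SVP. The gap from the HOMO of partner B to the LUMO of partner A at B3LYP-D3(BJ)/def2-SVP, 4.3 eV, is smaller than the gap from the HOMO of partner A to the LUMO of partner B at B3LYP-D3(BJ)/def2-SVP, 7.5 eV.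

What does the whole step yield? The calculation assigns it a -20.3 kcal/mol reaction energy at ωB97M-V/def2-TZVP//B3LYP-D3(BJ)/def2-SVP in the gas phase, in electronic energy, between the separate, relaxed molecules of the two sides.

The last question is the look of the transition state, and for it the bond orders are of Wiberg's kind, in the IAO basis, at B3LYP-D3(BJ)/def2-SVP. How far have the two new bonds come at the saddle point? The bond order of N8-C4 at the transition state, 0.19, is smaller than that of N7-C3, 0.49. The other bonds of the ring carry an N8-N2 bond order of 1.38 at the transition state, a C4-C3 bond order of 1.25 and an N2-N7 bond order of 1.95. N7-C3 has made 51% of its change in bond order, and N8-C4 has made 21% of its change in bond order. The two forming bonds have made 36% of their change in bond order on average, with a synchronicity of 0.57 at the transition state. N7-C3 makes up 84% of the stretching of the two forming bonds in the imaginary mode. The path runs in one stage, and along the path N7-C3 changes before N8-C4. The blind forecast that the transition state would be central does not hold: the saddle point is early.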